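`CC(C)[n:4]1[n:5][c:1](-c2ccccc2)[o:8][c:7]1=O`

The five-membered ring of the reactant holds N4, N5, C1, O8 and C7, running round the ring in that sequence. N4 carries an isopropyl group and is bonded to N5 and to C7. C1 carries a phenyl group and stands between N5 and the ring oxygen O8. C7 is a carbonyl carbon: besides its exocyclic oxygen it is bonded to O8 and to N4, so both oxygens of the molecule sit on C7. The whole step reads `CC(C)[n:4]1[n:5][c:1](-c2ccccc2)[o:8][c:7]1=O>>CC(C)[N-:4][N+:5]#[C:1]c1ccccc1.O=[C:7]=[O:8]`. The step drawn here, read from left to right, is a loss of carbon dioxide from a 1,3,4-oxadiazol-2(3H)-one to a nitrile imine.

Comparing the two sides atom by atom, C1-O8 breaks and N4-C7 breaks, so the ring opens at two places and C7 leaves with both oxygens as carbon dioxide. C7-O8 rises to a double bond. In the other product the phenyl group is still on C1, and C1-N5 is drawn as a triple bond. N5 carries a formal positive charge, and N4, still bearing the isopropyl group, carries a formal negative charge. The saddle point of this step and the minima on both sides were optimised at B3LYP-D3(BJ)/def2-SVP in gas phase, and each further level is a single point on those geometries. How high is the saddle point above the reactant? How far does that height differ from level to level?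

Energies are given in electronic energy at B3LYP-D3(BJ)/def2-SVP in the gas phase, unless something else is named, and a barrier is counted from the reactant at its lowest located minimum. The saddle point of the step gives a barrier in electronic energy above the reactant at its lowest located minimum at B3LYP-D3(BJ)/def2-SVP in the gas phase that comes to 54.3 kcal/mol. The first single point on these structures yields a barrier in electronic energy above the reactant at its lowest located minimum at B3LYP/6-31G(d)//B3LYP-D3(BJ)/def2-SVP in the gas phase that comes to 54.8 kcal/mol. A second single point yields a barrier in electronic energy above the reactant at its lowest located minimum at PBE0-D3(BJ)/def2-SVP//B3LYP-D3(BJ)/def2-SVP in the gas phase that comes to 60.5 kcal/mol. The third comes out with a barrier in electronic energy above the reactant at its lowest located minimum at M06-2X/def2-TZVP//B3LYP-D3(BJ)/def2-SVP in the gas phase that comes to 58.5 kcal/mol.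

The energy of the two products against the reactant is the next question. The step itself carries a 49.9 kcal/mol reaction energy in electronic energy between the separate, relaxed molecules of the two sides at B3LYP-D3(BJ)/def2-SVP in the gas phase. The first single point assigns it a 45.3 kcal/mol reaction energy in electronic energy between the separate, relaxed molecules of the two sides at B3LYP/6-31G(d)//B3LYP-D3(BJ)/def2-SVP in the gas phase. The second assigns it a 58.2 kcal/mol reaction energy in electronic energy between the separate, relaxed molecules of the two sides at PBE0-D3(BJ)/def2-SVP//B3LYP-D3(BJ)/def2-SVP in the gas phase. The third assigns it a 51.3 kcal/mol reaction energy in electronic energy between the separate, relaxed molecules of the two sides at M06-2X/def2-TZVP//B3LYP-D3(BJ)/def2-SVP in the gas phase.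

Each single point can now be set against the level of the geometry, barrier by barrier. For the first of them, going from B3LYP-D3(BJ)/def2-SVP to B3LYP/6-31G(d)//B3LYP-D3(BJ)/def2-SVP, in electronic energy in the gas phase, moves the barrier, counted from the reactant at its lowest located minimum, by 0.5 kcal/mol, which counts as about the same. For the second, going from B3LYP-D3(BJ)/def2-SVP to PBE0-D3(BJ)/def2-SVP//B3LYP-D3(BJ)/def2-SVP, in electronic energy in the gas phase, raises the barrier, counted from the reactant at its lowest located minimum, by 6.2 kcal/mol. For the third, going from B3LYP-D3(BJ)/def2-SVP to M06-2X/def2-TZVP//B3LYP-D3(BJ)/def2-SVP, in electronic energy in the gas phase, raises the barrier, counted from the reactant at its lowest located minimum, by 4.2 kcal/mol.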